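You have the molecule in front of you: `C[CH:2](C)[C:8](=O)[N:6]1[C@@H:4]([c:7]2nnn(-c3cccc(Cl)c3)n2)[CH2:1][CH2:3][CH2:9][CH2:5]1`. Start at the far end, with the isopropyl group. C2 carries two methyl groups and is bonded to C8, the carbonyl carbon. Cross C8-N6, the amide bond, and you stand on a ring nitrogen. Now walk round the ring from N6: C4, C1, C3, C9, C5, and back to N6. Every member after the nitrogen is a saturated carbon. No bond forms or breaks: this is a piperidine ring passing out of its chair. All the ring atoms take part in the motion, along the chain C5-C9-C3-C1-C4-N6. OrbMol v2 (a neural network potential) provided energies and structures.

What sits on this moving part? On N6 you find the isobutyryl group, attached through C8. On the neighbouring atom, C4, you find C7, the only carbon of a tetrazole ring. The nitrogen across that ring from C7 bears a phenyl ring, with a chlorine at its meta position. The two large groups therefore stand on adjacent ring atoms, and C4 is a drawn stereocentre.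

The drawing leaves several questions open, so take them in turn. How does C7 stand at the start? The chair is the one in which C7 on C4 is axial. Is that chair the lower of the two? Whether this chair is the lower of the two was not computed. Where does the ring go from there? From the chair the ring passes to a boat-like form. How deep is the pucker along the way? The ring's puckering amplitude moves from 0.54 Å through 0.59 Å at the transition state to 0.73 Å. And what happens at the amide, the bond that joins the ring to its carbonyl group? At the transition state the twist about C8-N6 (zero when flat) comes to about 5°. The potential aims to copy ωB97M-V in def2-TZVPD.

Now turn to the last question: what does the journey cost? The scale is gas-phase electronic energy, from the starting form. The climb to the transition state takes a barrier of 8.4 kcal/mol. The barrier comes from a single initial conformer. And where does the boat-like form sit? The end lies 3.7 kcal/mol above the start, and from there the ring faces a return barrier of 4.7 kcal/mol. This is the first leg of a ring inversion; the way on to the other chair was not computed.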